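What could the forecaster see? The structures, the bonds that change, the level and the medium. What could it not see? Any number from the calculation. I begin where it began.

The step as drawn is `C[C:7]1=[C:1](F)[CH2:9][CH:8]=[CH:3][CH2:10]1>>C[c:7]1[c:1](F)[cH:9][cH:8][cH:3][cH:10]1.[H][H]`. As drawn, from left to right, this step is a loss of dihydrogen from a cyclohexa-1,4-diene to an arene.

I read the ring. It has six carbons. C9 carries H9 and C10 carries H10. These are the two saturated ring carbons, and they stand across the ring from each other. C1 bears the fluorine and sits next to C9. C7 bears the methyl group and sits next to C10. C1-C7 and C3-C8 are the two ring double bonds as drawn. H9-C9 breaks, C10-H10 breaks, and H9-H10 forms.

Now the forecaster's reasoning. The forecaster reasoned that six electrons would move in a cycle. It reasoned that two carbon-hydrogen bonds would have to loosen at once, and it mistook them for strong ones, though both are doubly allylic and so are weak as carbon-hydrogen bonds go. The two hydrogens were expected to start fairly far apart in the reactant. The forecaster thought that these two demands would give the step its barrier. The fluorine and the methyl group were thought to be mild spectators. The forecaster judged that they would only slightly polarize the two carbon-hydrogen bonds. It expected a barrier close to that of the parent ring.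

The forecaster pictured H9-C9 stretched beyond a normal length and still unbroken. The H9-H10 distance should already have contracted toward a full bond. The forecaster reasoned that both partial bonds would stand between made and broken in equal measure. It concluded that the transition state would be central.

Now I open the calculation. Energies need a convention. The level is ωB97M-V/def2-TZVP//B3LYP-D3(BJ)/def2-SVP in the gas phase and the energies are given in electronic energy, unless something else is named; a barrier is counted from the reactant at its lowest located minimum.

For the balance of the step, I note a reaction energy in electronic energy between the separate, relaxed molecules of the two sides at ωB97M-V/def2-TZVP//B3LYP-D3(BJ)/def2-SVP in the gas phase that comes to 2.9 kcal/mol.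

How high is the top of the path? The calculation gives a 54.0 kcal/mol barrier in electronic energy above the reactant at its lowest located minimum at ωB97M-V/def2-TZVP//B3LYP-D3(BJ)/def2-SVP in the gas phase. The blind forecast of 43.0 kcal/mol for the barrier in electronic energy above the reactant at its lowest located minimum at ωB97M-V/def2-TZVP//B3LYP-D3(BJ)/def2-SVP in the gas phase came out 11.0 kcal/mol too low.

On to the geometry. I begin with the two breaking bonds, H9-C9 measuring 1.11 Å at the reactant end of the path and C10-H10 measuring 1.11 Å. Next comes H9-C9 measuring 1.50 Å at the transition state. The forecast of 1.45 Å for H9-C9 came out 0.05 Å too short, which counts as a hit. I turn to the methyl side and read C10-H10 measuring 1.50 Å.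

For the new bond I note H9-H10 measuring 0.76 Å at the product end of the path. Next to it I set H9-H10 measuring 1.04 Å at the transition state. The forecast of 1.00 Å for H9-H10 came out 0.04 Å too short, which counts as a hit.

Bond orders are my second measure. Bond orders are Wiberg bond orders in the IAO basis and charges are IAO charges, at B3LYP-D3(BJ)/def2-SVP. I read H9-H10 with a bond order of 0.42 at the transition state, H9-C9 with a bond order of 0.46 and C10-H10 with a bond order of 0.47. The bond order of H9-C9 at the transition state, 0.46, and that of C10-H10, 0.47, are about the same. H9-H10 has covered 42% of the way to its product bond order at the transition state. H9-C9 has covered 50% of the way to its product bond order, and C10-H10 has covered 50% of the way to its product bond order. At the transition state, H9-C9 and C10-H10 are about equally far along.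

The ring has its own bonds to check. The drawn double bonds carry C1-C7 with a bond order of 1.60 at the transition state and C3-C8 with a bond order of 1.71. On the C9 side stand C9-C1 with a bond order of 1.16 and C9-C8 with a bond order of 1.19. On the C10 side stand C7-C10 with a bond order of 1.16 and C10-C3 with a bond order of 1.19.

Charges come next, for the two departing hydrogens. I place H9 with a charge of 0.14 e at the reactant end of the path beside H9 with a charge of 0.03 e at the transition state. For its partner, H10 with a charge of 0.13 e at the reactant end of the path stands beside H10 with a charge of 0.03 e at the transition state.

One more look along the path. The path has a single stage, and along the path H9-C9 and C10-H10 change together. The three forming and breaking bonds have made 47% of their change in bond order on average at the transition state, with a synchronicity of 0.94 at the transition state. The blind forecast that the transition state would be central holds: the transition state is central.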